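Take this the way a synthetic chemist takes a new reaction, with the drawing and nothing else. The forecaster could see the structures, the bonds that change, the level and the medium, but it saw no number of the calculation.

The reaction as drawn is `CS/[CH:9]=[CH:7]/[CH:1]=[CH2:8].C[C:2]#[C:3]C#N>>CS[C@@H:9]1[CH:7]=[CH:1][CH2:8][C:2](C)=[C:3]1C#N`. The step drawn here, read from left to right, is a Diels-Alder reaction with an alkyne as the dienophile. Partner A is `[CH2:8]=[CH:1]/[CH:7]=[CH:9]/SC`, which bears C1, C7, C8 and C9, and partner B is `C[C:2]#[C:3]C#N`, which bears C2 and C3.

Reading the drawing, C9, C7, C1 and C8 make a chain of four carbons, with double bonds at C7-C9 and C8-C1. A methylthio group sits on C9. The triple bond C2-C3 carries a methyl group on C2 and a cyano group on C3. Two bonds form, C8-C2 and C9-C3, and they close a six-membered ring. In that ring C1-C7 rises to a double bond, while C8-C1 and C7-C9 drop to single bonds. The ring keeps a second double bond at C2-C3, and C9 ends up holding the methylthio group.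

The forecaster reasoned that the methylthio group should act as a donor and make the far end, C8, the most nucleophilic carbon of partner A. It reasoned that the cyano group should make C2 the electrophilic carbon of partner B. The forecaster concluded that these two carbons should pair up, with C8-C2 well ahead of C9-C3 at the transition state. It guessed a length for each of the two bonds. For the height of the barrier, the forecaster thought the two partners should be a reasonably matched pair. It reasoned that an alkyne should be somewhat less reactive than the matching alkene. It expected an entropic penalty on top of the electronic barrier, since two molecules must become one. It guessed a single figure for the free-energy barrier. The forecaster reasoned that a strongly exothermic closure should put the transition state on the early side of the path.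

Now to the calculation. The saddle point carries a single imaginary frequency of 411i cm-1, and the path has a single stage.

Start with the new bond at C8. The optimised structure has C8-C2 at 2.04 Å at the transition state; the forecast of 2.15 Å for C8-C2 proved 0.11 Å too long, which counts as a hit. The other new bond sits at the carbon bearing sulfur, and there the optimised structure has C9-C3 at 2.75 Å. The forecast of 2.45 Å for C9-C3 proved 0.30 Å too short. The closed ring then has C8-C2 at 1.51 Å at the product end of the path and C9-C3 at 1.51 Å.

Bond orders give a second measure of how far each bond has come. Here by bond order is meant the Wiberg bond order in the IAO basis, by charge the IAO charge, at B3LYP-D3(BJ)/def2-SVP. The saddle point shows a bond order of 0.44 for C8-C2 at the transition state and a bond order of 0.14 for C9-C3. C8-C2 has covered 43% of the way to its product bond order, and C9-C3 has covered 14% of the way to its product bond order. On average the two forming bonds stand at 28% of their change in bond order. The blind forecast that the transition state would be early holds: the saddle point is early. Along the path C8-C2 changes before C9-C3, and of the stretching of the two forming bonds in the imaginary mode, C8-C2 makes up 91%.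

The old skeleton is on the move as well. Along the chain of partner A the saddle point has a bond order of 1.36 for C1-C7 at the transition state, a bond order of 1.44 for C8-C1 and a bond order of 1.50 for C7-C9. The triple bond of partner B stands at a bond order of 2.25 for C2-C3.

The frontier orbitals of the two partners come next, beginning with the HOMO of partner A at -5.6 eV at B3LYP-D3(BJ)/def2-SVP and the LUMO of partner A at -0.9 eV at B3LYP-D3(BJ)/def2-SVP. Across from them stand the HOMO of partner B at -8.0 eV at B3LYP-D3(BJ)/def2-SVP and the LUMO of partner B at -1.2 eV at B3LYP-D3(BJ)/def2-SVP. The gap from the HOMO of partner B to the LUMO of partner A at B3LYP-D3(BJ)/def2-SVP, 7.1 eV, is larger than the gap from the HOMO of partner A to the LUMO of partner B at B3LYP-D3(BJ)/def2-SVP, 4.3 eV. On the count of electrons, partner A has given up 0.20 e of charge at the transition state, and partner B has taken up 0.20 e of charge at the transition state.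

That leaves the energy. Energies are given in free energy (low modes after Grimme, 1 M) at ωB97M-V/def2-TZVP//B3LYP-D3(BJ)/def2-SVP in the gas phase and a barrier is counted from the separated molecules, unless something else is named. The climb can be split into what it costs to bend each partner and what the bent partners give back to each other. The electronic distortion energy of partner A at B3LYP-D3(BJ)/def2-SVP in the gas phase, 13.6 kcal/mol, is smaller than that of partner B, 15.3 kcal/mol. The 13.6 kcal/mol of electronic energy to distort partner A, the 15.3 kcal/mol of electronic energy to distort partner B and the electronic interaction energy of -16.6 kcal/mol between them add up to the barrier of 12.3 kcal/mol in electronic energy above the separated molecules at B3LYP-D3(BJ)/def2-SVP in the gas phase.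

Over the whole step the balance is a reaction energy of -47.2 kcal/mol in free energy (low modes after Grimme, 1 M) between the separate, relaxed molecules of the two sides at ωB97M-V/def2-TZVP//B3LYP-D3(BJ)/def2-SVP in the gas phase.

The figure a synthetic chemist looks for comes last. The calculation arrives at a barrier of 33.6 kcal/mol in free energy (low modes after Grimme, 1 M) above the separated molecules at ωB97M-V/def2-TZVP//B3LYP-D3(BJ)/def2-SVP in the gas phase. The blind forecast of 26.0 kcal/mol for the barrier in free energy (low modes after Grimme, 1 M) above the separated molecules at ωB97M-V/def2-TZVP//B3LYP-D3(BJ)/def2-SVP in the gas phase proved 7.6 kcal/mol too low.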